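As drawn, amino groups sit on two of the reacting carbons and methyl groups on the third: `N[C:3](N)=[NH+:1][CH-:8]N.C[CH2:4]C>>C[CH:4](C)[CH:8](N)[NH:1][CH:3](N)N`. In this step a carbon-carbon bond forms, a carbon-hydrogen bond forms, a carbon-hydrogen bond breaks and a carbon-nitrogen double bond becomes a single bond; the steps of its class, steps that start from two molecules, taken from a public data set and computed anew, all share this pattern of bonds between the same elements. For the class it counts which bonds change and which of them share an atom, nothing else in the molecules; no member has more than 10 non-hydrogen atoms.

One molecule, `N[CH-:8][NH+:1]=[C:3](N)N`, has C3 carrying two amino groups and joined by a double bond to N1. N1 bears one hydrogen and a formal positive charge, and its remaining bond joins it to C8. C8 bears one hydrogen, one amino group and a formal negative charge. The other molecule, `C[CH2:4]C`, is propane: C4 is its central carbon, bearing two methyl groups and two hydrogens, one of which is H4. The C8-C4 bond forms between the two molecules. The C4-H4 bond breaks, and the C3-H4 bond forms. C3-N1 drops to a single bond. At the saddle point the reacting atoms C3, N1, C8, C4 and H4 form a ring of five atoms. The product, `C[CH:4](C)[CH:8](N)[NH:1][CH:3](N)N`, carries no formal charge: C4 now bears C8 in place of H4, C8 bears C4 beside its amino group, and C3 bears the former H4 beside its two amino groups.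

Measured from the separated molecules, the two barriers share one level, B3LYP-D3(BJ)/def2-SVP in the gas phase, which also gave geometries and harmonic frequencies; in this class two molecules meet at the saddle point. Zero-point energy is what a molecule's vibrations keep at absolute zero; a barrier takes in its change from starting point to saddle point. In electronic energy the barrier is 23.8 kcal/mol, with zero-point energy 22.3 kcal/mol: this step's correction comes to -1.5 kcal/mol. 64 steps counted for the class: a median correction of -0.9 kcal/mol, four in five between -1.6 kcal/mol and -0.2 kcal/mol; this step's correction lies inside that range. Taking 0.9 kcal/mol off the electronic barrier of each of these steps gave the one with zero-point energy to within 0.7 kcal/mol in at least four cases in five: the margin to keep. What the median correction gives here, 22.9 kcal/mol, misses the computed 22.3 kcal/mol by 0.6 kcal/mol: inside the margin.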